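`C[SiH:3](C)[O:2]/[CH:4]=[CH:9]\[C:1](C(F)F)=[O:6]`

Start with what sits where. The silicon atom Si3 carries two methyl groups and a hydrogen, and it is bonded to O2. O2 sits on C4, which has one hydrogen besides its double bond to C9. At the other end of the chain, C1 holds the difluoromethyl group and the carbonyl oxygen O6. Between the two oxygens lie three carbons: C4, C9 and C1. The step as drawn is `C[SiH:3](C)[O:2]/[CH:4]=[CH:9]\[C:1](C(F)F)=[O:6]>>C[SiH:3](C)[O:6]/[C:1](C(F)F)=[CH:9]\[CH:4]=[O:2]`. As drawn, from left to right, this step is a 1,5-shift of a silyl group between the two oxygens of a silyl enol ether of a 1,3-dicarbonyl compound.

Reading the two sides against each other, O6-Si3 forms and O2-Si3 breaks, so the silyl group changes oxygen and keeps its methyl groups and its hydrogen. The chain rewrites itself in the same step: C1-C9 rises to a double bond, C4-O2 rises to a double bond, O6-C1 drops to a single bond and C9-C4 drops to a single bond. The difluoromethyl group stays on C1, which now carries the silyl oxygen, and C4 ends up as the carbon of a new carbonyl group.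

The saddle point and the minima on both sides were optimised at B3LYP-D3(BJ)/def2-SVP, and every other level is a single point on those geometries. A practical reader has three questions. How high is the barrier to carrying the silyl group across? How far does that number differ from one level to another? What energy separates the two sides? One convention first: what follows is electronic energy at B3LYP-D3(BJ)/def2-SVP in the gas phase wherever nothing else is named, with each barrier counted from the reactant at its lowest located minimum.

Take the shifts first, one level at a time. Set against B3LYP-D3(BJ)/def2-SVP, B3LYP/6-31G(d)//B3LYP-D3(BJ)/def2-SVP moves the barrier, counted from the reactant at its lowest located minimum, by 0.2 kcal/mol, which counts as about the same, both in electronic energy in the gas phase. For the next case, set against B3LYP-D3(BJ)/def2-SVP, M06-2X/def2-TZVP//B3LYP-D3(BJ)/def2-SVP raises the barrier, counted from the reactant at its lowest located minimum, by 1.9 kcal/mol, both in electronic energy in the gas phase. Two levels remain. For the first of them, set against B3LYP-D3(BJ)/def2-SVP, ωB97M-V/def2-TZVP//B3LYP-D3(BJ)/def2-SVP moves the barrier, counted from the reactant at its lowest located minimum, by 0.4 kcal/mol, which counts as about the same, both in electronic energy in the gas phase. For the second, set against B3LYP-D3(BJ)/def2-SVP, ωB97X-D/6-311+G(d,p)//B3LYP-D3(BJ)/def2-SVP raises the barrier, counted from the reactant at its lowest located minimum, by 2.6 kcal/mol, both in electronic energy in the gas phase.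

Now the barriers themselves, for the silyl group on its way between the two oxygens. With the saddle point and the minima on both sides kept as optimised at B3LYP-D3(BJ)/def2-SVP, the barrier in electronic energy above the reactant at its lowest located minimum in the gas phase comes to 9.6 kcal/mol at B3LYP-D3(BJ)/def2-SVP, 9.3 kcal/mol at B3LYP/6-31G(d), 11.4 kcal/mol at M06-2X/def2-TZVP, 9.9 kcal/mol at ωB97M-V/def2-TZVP and 12.1 kcal/mol at ωB97X-D/6-311+G(d,p).

What remains is the balance between the two sides, with the silyl group on one oxygen or on the other. The step comes out in the calculation with a reaction energy in electronic energy between the separate, relaxed molecules of the two sides at B3LYP-D3(BJ)/def2-SVP in the gas phase that comes to -0.7 kcal/mol. Next come a reaction energy in electronic energy between the separate, relaxed molecules of the two sides at B3LYP/6-31G(d)//B3LYP-D3(BJ)/def2-SVP in the gas phase that comes to -0.1 kcal/mol and a reaction energy in electronic energy between the separate, relaxed molecules of the two sides at M06-2X/def2-TZVP//B3LYP-D3(BJ)/def2-SVP in the gas phase that comes to -0.5 kcal/mol. The remaining two entries are a reaction energy in electronic energy between the separate, relaxed molecules of the two sides at ωB97M-V/def2-TZVP//B3LYP-D3(BJ)/def2-SVP in the gas phase that comes to -0.1 kcal/mol and a reaction energy in electronic energy between the separate, relaxed molecules of the two sides at ωB97X-D/6-311+G(d,p)//B3LYP-D3(BJ)/def2-SVP in the gas phase that comes to 0.2 kcal/mol.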